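The forecaster thought first of a ring: in `[H]/N=[C:8](\[N:1]=[N:4]\N)[CH:5](N)[CH3:2]` the methyl hydrogen H2 on C2 can reach N4 through a cycle that runs over C5, C8 and N1. The drawn structures say what has to happen. N4-H2 forms, C2-H2 breaks and C5-C8 breaks, and the molecule falls apart into `C=CN` and `N=C=NNN`.

How high would the climb be? The forecaster reasoned that a strong bond from a methyl carbon to hydrogen and a carbon-carbon single bond must both be lengthened before the new bonds give anything back. It thought that a nitrogen atom as the receiver of the hydrogen should take away some of that cost. The amino group on C5 was expected to take away some further part by feeding into the weakening bond to C8 and into the growing double bond.

What would the saddle point look like? The forecaster pictured the hydrogen roughly midway between its two partners, with its bond to C2 stretched accordingly. It expected the bond between C5 and C8 to be considerably elongated. The forecaster judged that the transition state would lie near the middle of the path.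

Now the optimised structure, beginning with the hydrogen. The reacting atoms form a ring of six atoms at the saddle point. The bond to the methyl carbon starts as C2-H2 at 1.10 Å at the reactant end of the path, and the saddle point has C2-H2 at 1.29 Å at the transition state. The forecast of 1.35 Å for C2-H2 is 0.06 Å longer than the calculated value and counts as a hit. On the other side of the hydrogen stands N4-H2 at 1.38 Å, against N4-H2 at 1.03 Å at the product end of the path.

The next question is the carbon-carbon bond. In the calculation it begins as C5-C8 at 1.53 Å at the reactant end of the path and is found as C5-C8 at 2.37 Å at the transition state. For this distance, the forecast of 2.10 Å for C5-C8 is 0.27 Å shorter than the calculated value.

How far has each bond come in its bonding? A word on the measures is needed here: the charges are IAO charges and the bond orders are of Wiberg's kind, in the IAO basis, at B3LYP-D3(BJ)/def2-SVP. By this count C5-C8 has made 78% of its change in bond order at the transition state, while C2-H2 has made 46% of its change in bond order. For the new bond to nitrogen, N4-H2 has made 44% of its change in bond order. C5-C8 is further along than C2-H2 at the transition state, and C5-C8 is further along than N4-H2 at the transition state. Along the path the bonds change in one stage.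

Which atoms move in the imaginary mode? The saddle point carries a single imaginary frequency of 1054i cm-1. Of the stretching of the three forming and breaking bonds in the imaginary mode, N4-H2 makes up 54%, and of the stretching of the three forming and breaking bonds in the imaginary mode, C2-H2 makes up 45%. Of the stretching of the three forming and breaking bonds in the imaginary mode, C5-C8 makes up 1%.

Where on the path does the saddle point stand? Over the whole set, the three forming and breaking bonds have made 56% of their change in bond order on average at the transition state. The blind forecast that the transition state would be central holds: the saddle point is central.

What remains is the energy. The convention comes beforehand: the level is ωB97M-V/def2-TZVP//B3LYP-D3(BJ)/def2-SVP in the gas phase and the energies are given in electronic energy, unless something else is named; a barrier is counted from the minimum at the reactant end of the path. The fragmentation has a reaction energy of 35.1 kcal/mol in electronic energy between the minima at the two ends of the path at ωB97M-V/def2-TZVP//B3LYP-D3(BJ)/def2-SVP in the gas phase. The way over the six-membered saddle point asks for a barrier in electronic energy above the minimum at the reactant end of the path at ωB97M-V/def2-TZVP//B3LYP-D3(BJ)/def2-SVP in the gas phase that comes to 68.4 kcal/mol. On the height of the climb, the blind forecast of 35.0 kcal/mol for the barrier in electronic energy above the minimum at the reactant end of the path at ωB97M-V/def2-TZVP//B3LYP-D3(BJ)/def2-SVP in the gas phase lies 33.4 kcal/mol under the calculated value.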